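Question: how high is the barrier of this step, and how far does the number differ from one level of theory to the next on the same structures?

The reaction as drawn is `c1ccc(-[c:1]2o[cH:5][cH:3][cH:4]2)cc1.N#C[C:7]#[C:2]C#N>>N#C[C:7]1=[C:2](C#N)[C@H:5]2O[C@:1]1(c1ccccc1)[CH:4]=[CH:3]2`. In the five-membered furan ring, C1 carries the phenyl group and stands next to the ring oxygen; C5, on the other side of that oxygen, carries a hydrogen. C4 and C3 complete the ring between them. On the other partner, C7 and C2 are the two carbons of the triple bond, and each carries a cyano group.

As drawn, from left to right, this step is a Diels-Alder reaction with an alkyne as the dienophile.

Two bonds form, C1-C7 and C5-C2, and the ring oxygen ends up bridging C1 and C5. In the product C1-C4 and C3-C5 drop to single bonds, C4-C3 rises to a double bond, and C7-C2 drops to a double bond. The phenyl group stays on C1, and the cyano groups stay on C7 and C2.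

The saddle point and the minima on both sides were optimised at B3LYP-D3(BJ)/def2-SVP, and every other level in this answer is a single point on those geometries. Three questions are open. How high is the barrier at the level of the optimisation? What does the barrier become once the dispersion term is left out? What do a different functional and a different basis set give?

The level is B3LYP-D3(BJ)/def2-SVP in the gas phase and the energies are given in electronic energy, unless something else is named; a barrier is counted from the separated molecules. The addition of the furan to the triple bond faces a barrier of 11.9 kcal/mol at B3LYP-D3(BJ)/def2-SVP in the gas phase, in electronic energy, above the separated molecules. Across the whole step the calculation finds a -11.7 kcal/mol reaction energy at B3LYP-D3(BJ)/def2-SVP in the gas phase, in electronic energy, between the separate, relaxed molecules of the two sides.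

The next single point leaves the dispersion term out of the energy and keeps the basis set. The step now faces a barrier of 21.7 kcal/mol at B3LYP/def2-SVP//B3LYP-D3(BJ)/def2-SVP in the gas phase, in electronic energy, above the separated molecules. Beside it stands a -1.9 kcal/mol reaction energy at B3LYP/def2-SVP//B3LYP-D3(BJ)/def2-SVP in the gas phase, in electronic energy, between the separate, relaxed molecules of the two sides. At B3LYP-D3(BJ)/def2-SVP, in electronic energy, the D3(BJ) dispersion term lowers the barrier, counted from the separated molecules, by 9.8 kcal/mol.

The last single point changes the functional and the basis set at once. On the same structures the step meets a barrier of 13.9 kcal/mol at M06-2X/6-311+G(d,p)//B3LYP-D3(BJ)/def2-SVP in the gas phase, in electronic energy, above the separated molecules. Beside this barrier stands a -16.1 kcal/mol reaction energy at M06-2X/6-311+G(d,p)//B3LYP-D3(BJ)/def2-SVP in the gas phase, in electronic energy, between the separate, relaxed molecules of the two sides. Set against B3LYP-D3(BJ)/def2-SVP, M06-2X/6-311+G(d,p)//B3LYP-D3(BJ)/def2-SVP raises the barrier, counted from the separated molecules, by 2.0 kcal/mol, both in electronic energy in the gas phase.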